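`F[C:5]([CH:6]=[CH2:7])=[CH2:4].C1CC1[CH:9]=[O:2]>>F[C:5]1=[CH:6][CH2:7][C@H:9](C2CC2)[O:2][CH2:4]1`

`C[C:5]([CH:6]=[CH2:7])=[CH2:4].C1CC1[CH:9]=[O:2]>>C[C:5]1=[CH:6][CH2:7][C@H:9](C2CC2)[O:2][CH2:4]1`

The two reactions shown share their class: either one, taken from left to right as drawn, is a hetero-Diels-Alder reaction of a diene with a heterodienophile.

Same in both the fluoro member and the methyl member: the aldehyde `[O:2]=[CH:9]C1CC1` on the left-hand side, with C9 as its carbonyl carbon and O2 as its oxygen. Its partner there is a diene, `[CH2:7]=[CH:6][C:5](=[CH2:4])F` in the fluoro member and `[CH2:7]=[CH:6][C:5](=[CH2:4])C` in the methyl member, with the chain C4, C5, C6, C7 and double bonds at C5-C4 and C7-C6. The right-hand side is one molecule each time, `F[C:5]1=[CH:6][CH2:7][C@H:9](C2CC2)[O:2][CH2:4]1` for the fluoro member and `C[C:5]1=[CH:6][CH2:7][C@H:9](C2CC2)[O:2][CH2:4]1` for the methyl member: a six-membered ring running O2, C4, C5, C6, C7, C9. Two bonds are new there, C7-C9 and C4-O2, and they close the ring. C9-O2 drops to a single bond, as do C5-C4 and C7-C6, and C6-C5 rises to a double bond. One group is changed: fluorine in the fluoro member, a methyl group in the methyl member. On both sides of each reaction it sits on C5, an atom whose bonds change, and C5 is bonded to C4, which carries the new C4-O2 bond.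

At neither level is a structure relaxed again: reactants and products stand as optimised at B3LYP-D3(BJ)/def2-SVP; for both members the reaction energy is taken between the separate, relaxed molecules of the two sides, right-hand side less left-hand side; reaction energies are ranked with their signs, the more negative being the lower, and not ranked at 1.0 kcal/mol or less apart; only the level changes; the reaction energies stay electronic and in the gas phase.

At B3LYP-D3(BJ)/def2-SVP, -21.5 kcal/mol is computed as the reaction energy of the fluoro member, -23.6 kcal/mol as that of the methyl member; the two differ by 2.1 kcal/mol, with the methyl member the lower.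

At B3LYP-D3(BJ)/def2-TZVP the reaction energy of the fluoro member is -15.5 kcal/mol and that of the methyl member -17.2 kcal/mol, so that the methyl member lies 1.7 kcal/mol lower.

Run the methyl member's reaction forwards and the fluoro member's backwards, on paper: the energy of that exchange is the methyl member's reaction energy less the fluoro member's.

The shifts from B3LYP-D3(BJ)/def2-SVP to B3LYP-D3(BJ)/def2-TZVP are +6.0 kcal/mol (the fluoro member) and +6.4 kcal/mol (the methyl member); the difference between the two changes by 0.4 kcal/mol, from -2.1 kcal/mol to -1.7 kcal/mol.

From 530 reactions of this class 527 pairs were formed and counted: a pair's difference changes by a median of 0.4 kcal/mol, against 6.7 kcal/mol for a reaction energy alone, both as sizes; in eight pairs out of ten the change is 1.0 kcal/mol or less; a lower member can be named at B3LYP-D3(BJ)/def2-SVP in 381 pairs: at B3LYP-D3(BJ)/def2-TZVP the same member is lower in 360, the other in 2, and the call is too close in 19; this pair is part of that count.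

Looking ahead to the next pair of this class, the difference at B3LYP-D3(BJ)/def2-SVP is kept as the estimate at B3LYP-D3(BJ)/def2-TZVP, with 1.0 kcal/mol either way covering eight cases out of ten; the ranking is kept in 360 of 381 ranked pairs; one reaction energy alone shifts by 6.7 kcal/mol in the median, at least double the 0.4 kcal/mol of a difference; what is measured is the change of level, not the error of either level.

Carried over unchanged, this pair's difference would be off by 0.4 kcal/mol, within the 1.0 kcal/mol allowed; at B3LYP-D3(BJ)/def2-SVP as at B3LYP-D3(BJ)/def2-TZVP, the lower reaction energy belongs to the methyl member.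

How often such an estimate holds was counted on some computed cases of the class; for further cases it may hold less often.

The reaction energies are better taken from ωB97M-V/def2-TZVP, which on the same geometries gives -23.0 kcal/mol for the fluoro member and -24.7 kcal/mol for the methyl member.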